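The alkyne `CC(C)OC[C:8]#[CH:9]` is terminal: C9 bears one hydrogen, and C8 bears a methylene group, whose oxygen links it to an isopropyl group. In the partner `C[S:7][OH:5]`, the sulfur atom S7 bears a methyl group and O5, and O5 bears H5. The step as drawn is `CC(C)OC[C:8]#[CH:9].C[S:7][OH:5]>>CC(C)OC[C:8](=[CH2:9])[S@@:7](C)=[O:5]`. The step drawn here, read from left to right, is a syn addition of a sulfenic acid to an alkyne over five centres, giving the vinyl sulfoxide. Two bonds form and one breaks. The O5-H5 bond breaks, and H5 goes to the terminal carbon, where C9-H5 forms. Sulfur goes to the internal carbon, the one bearing the methylene group, where C8-S7 forms. The new molecule has a carbon-carbon double bond between C9 and C8 where the alkyne had its triple bond. C9 is now a methylene end with two hydrogens. C8 now bears S7, and S7 bears C8, its methyl group and O5. The sulfur-oxygen bond is drawn double, and S7 is drawn with a defined configuration. Both barriers are electronic energies in the gas phase, counted from the separated molecules, on geometries from B3LYP-D3(BJ)/def2-SVP. From B3LYP/def2-SVP to B3LYP-D3(BJ)/def2-SVP this step's barrier goes from 10.7 kcal/mol to 2.7 kcal/mol: by -8.0 kcal/mol. Computed alike, 338 steps of its class show a median move of -6.4 kcal/mol; eight of ten moves range from -9.1 kcal/mol to -5.1 kcal/mol: this step lies inside that span. What carries over to a next step computed alike is the barrier at B3LYP/def2-SVP plus the class's median, with an allowance of 2.7 kcal/mol, as an estimate of the barrier at B3LYP-D3(BJ)/def2-SVP: it held in eight of ten or more of these steps. By themselves this step's two barriers differ by 8.0 kcal/mol; with the median added the sum reads 4.3 kcal/mol and misses by 1.6 kcal/mol: within the allowance. This step is one of the 338 steps counted.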